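What happens to the labelled atoms in the step `O=[C:2]=[CH2:6].BrC=[C:4]=[O:7]>>O=[C:2]1[CH2:6]/[C:4](=C\Br)[O:7]1`?

The left-hand molecule `O=[C:2]=[CH2:6]` is the parent ketene, with a methylene end at C6 and its central carbon at C2, whose oxygen carries no label. The right-hand molecule `BrC=[C:4]=[O:7]` is bromoketene: C4 is its central carbon, double-bonded to O7, and the bromine stands on the unlabelled carbon next to C4. The step drawn here, read from left to right, is a [2+2] cycloaddition of two ketenes to a 4-alkylidene beta-lactone (the diketene type).

The product `O=[C:2]1[CH2:6]/[C:4](=C\Br)[O:7]1` holds two new bonds. C6-C4 forms between the methylene end of the parent ketene and the central carbon of bromoketene. C2-O7 forms between the central carbon of the parent ketene and the oxygen of bromoketene. C6-C2 drops to a single bond, and C4-O7 drops to a single bond. C2, C6, C4 and O7 make up a ring of four atoms. The bromine-bearing carbon lies outside that ring, on C4, and the unlabelled oxygen lies outside it, on C2.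

Both reaction energies are taken between the separate, relaxed molecules of the two sides, the reactant side's energy being taken off the product side's; geometries, harmonic frequencies and energies are all computed at B3LYP-D3(BJ)/def2-SVP in the gas phase; throughout this class two molecules become one. This step has an electronic reaction energy of -31.4 kcal/mol; with zero-point energy it stands at -26.4 kcal/mol: a correction of +5.0 kcal/mol. Zero-point energy is what vibrations hold even at absolute zero; one molecule made from two has more vibrations than the two had together. Over 22,029 computed steps of every class in which two molecules become one (up to 28 non-hydrogen atoms), the corrections centre on a median of +4.5 kcal/mol, with four in five between +3.4 kcal/mol and +5.6 kcal/mol; a step of an unknown class can go by this: add 4.5 kcal/mol to its electronic reaction energy, give or take 1.1 kcal/mol. That margin comes from the classes counted, most of them cycloadditions, and holds less often outside them. Among 134 counted steps of this class the median correction is +4.1 kcal/mol; +3.8 kcal/mol to +4.7 kcal/mol holds four in five; this step's own correction lies over that range. The class's rule gives a further step's reaction energy with zero-point energy as its electronic reaction energy plus 4.1 kcal/mol, give or take 0.6 kcal/mol (how far that range reaches from its median); the two margins come from how far the corrections scatter; the error of the level itself is in neither. For this step the count of molecules alone leads to -26.9 kcal/mol, the calculation to -26.4 kcal/mol: a gap of 0.5 kcal/mol, inside the count's margin of 1.1 kcal/mol. By the class's rule the estimate is -31.4 kcal/mol plus 4.1 kcal/mol, or -27.3 kcal/mol: a gap of 0.9 kcal/mol to the computed -26.4 kcal/mol, outside that rule's margin of 0.6 kcal/mol; on this step the rule by the count of molecules is the closer of the two.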